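Student: Which bonds have to be made and which broken in `COC(=O)c1ccc([S@@:9](=[O:4])[C@@H:1](C)[CH3:2])cc1>>COC(=O)c1ccc([S:9][OH:4])cc1.C[CH:1]=[CH2:2]`?

Tutor: The bond H2-O4 has to be made, and the bonds H2-C2 and C1-S9 have to be broken. As drawn, from left to right, this step is a sulfoxide syn elimination. Let us read the left side, where there is a single molecule, `COC(=O)c1ccc([S@@](=O)C(C)C)cc1`. Its benzene ring carries two groups in para positions. One is a methyl ester, attached to the ring through its carbonyl carbon. The other is the sulfinyl group: S9 is bonded to a ring carbon, carries O4 by a bond drawn double, and holds C1 by a single bond. The drawing gives S9 a defined configuration. C1 bears one hydrogen and two methyl groups: the group on sulfur is an isopropyl group. The carbon of one of those methyl groups is C2, and H2 is one of its three hydrogens. Every species in the drawing carries no formal charge. The right side has two molecules. One is the sulfenic acid `COC(=O)c1ccc([S:9][OH:4])cc1`. In it, S9 has two neighbours, the ring carbon and O4, and the sulfur-oxygen bond is drawn single. H2 passes from C2 to O4, where it forms a hydroxyl group on sulfur. The other molecule is propene, `[CH2:2]=[CH:1]C`. Its C2-C1 rises to a double bond. C2 is a methylene end with two hydrogens, and C1 bears one hydrogen and the remaining methyl group. Each reaction energy is taken between the separate, relaxed molecules of the two sides; the geometries come from B3LYP-D3(BJ)/def2-SVP and stay the same at both levels; all energies are electronic energies in the gas phase. From M06-2X/def2-TZVP to ωB97M-V/def2-TZVP this step's reaction energy goes from 17.1 kcal/mol to 19.2 kcal/mol: the reaction energy shifts by +2.1 kcal/mol. In this class, with 87 steps counted, the median shift is +1.9 kcal/mol and eight of ten fall between +1.5 kcal/mol and +2.3 kcal/mol; this step is among those counted and lies inside that span. For a further step of this class, the class's rule gives its reaction energy at ωB97M-V/def2-TZVP as the one at M06-2X/def2-TZVP plus 1.9 kcal/mol, allowing 0.4 kcal/mol, as far as that span reaches from the median; the margin is on the shift between the two levels alone, not on how accurate either level is. On this step: 17.1 kcal/mol plus 1.9 kcal/mol gives 19.0 kcal/mol; the value computed at ωB97M-V/def2-TZVP is 19.2 kcal/mol; 0.2 kcal/mol apart, inside the margin.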